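Start with the drawing: `C=C/[CH:6]=[N+:4](/C)[CH2-:1].C[Se][CH:9]=[CH2:7]>>C=C[C@@H:6]1[N:4](C)[CH2:1][C@@H:9]([Se]C)[CH2:7]1`. The left-hand molecule is a dipole, `C=C/[CH:6]=[N+:4](\[CH2-:1])C`, whose reacting atoms are C1, N4 and C6. C1 is a bare methylene end, N4 carries a methyl group and C6 carries a vinyl group. The alkene, `[CH2:7]=[CH:9][Se]C`, has a bare methylene end at C7 and a methylseleno group on C9. C6-C7 forms and C1-C9 forms, closing a five-membered nitrogen ring, `C=C[C@H:6]1[CH2:7][C@H:9]([Se]C)[CH2:1][N:4]1C`. On the way C6-N4 drops to a single bond and C7-C9 drops to a single bond.

The second reaction uses the same dipole and changes one thing. Its alkene is `[CH2:7]=[CH:9]OC`, with a methoxy group on C9 in place of the methylseleno group, and its ring product is `C=C[C@H:6]1[CH2:7][C@H:9](OC)[CH2:1][N:4]1C`. The group that changes is bonded directly to C9, a reacting atom where a new bond forms.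

From the structures the forecaster reasoned that the dipole would push electron density into the alkene. It thought that the barrier would depend on how well the alkene could accept that density. The forecaster argued that the oxygen lone pair would overlap strongly with the alkene and make it a reluctant partner. Selenium should donate much less through its diffuse lone pairs. The forecaster expected the methylseleno member to have the lower barrier and guessed a size for the gap.

The setting, unless another is named: electronic energy, ωB97M-V/def2-TZVP//B3LYP-D3(BJ)/def2-SVP, the gas phase; a barrier is measured from the separated molecules. On the direction, the blind forecast that the methylseleno member would have the lower barrier holds: the barrier in electronic energy above the separated molecules at ωB97M-V/def2-TZVP//B3LYP-D3(BJ)/def2-SVP in the gas phase for the methylseleno member, -0.7 kcal/mol, is lower than that for the methoxy member, 5.5 kcal/mol. The blind forecast of 2.5 kcal/mol for the gap by which the methylseleno member would lie below the other, both barriers taken in electronic energy above the separated molecules at ωB97M-V/def2-TZVP//B3LYP-D3(BJ)/def2-SVP in the gas phase, came out 3.7 kcal/mol too small. Side by side, the barrier in electronic energy above the separated molecules at ωB97M-V/def2-TZVP//B3LYP-D3(BJ)/def2-SVP in the gas phase of the methylseleno member lies 6.2 kcal/mol below that of the methoxy member.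

What do the two transition states look like? The group sits on C9. The bond to ask about is C1-C9, and beside it the other new bond, C6-C7. The charges are IAO charges and the bond orders are of Wiberg's kind, in the IAO basis, at B3LYP-D3(BJ)/def2-SVP. At the transition state of the methylseleno member, C1-C9 and C6-C7 are about equally far along. Across the pair, the transition state is early in both members. The two members are about the same in the mean share of their change in bond order that the two forming bonds have made, the charge on C6 and the synchronicity, all at the transition state. For where the step ends, the reaction energy in electronic energy between the separate, relaxed molecules of the two sides at ωB97M-V/def2-TZVP//B3LYP-D3(BJ)/def2-SVP in the gas phase for the methoxy member, -65.0 kcal/mol, is higher than that for the methylseleno member, -68.2 kcal/mol.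

Back at the transition state, the atom that holds the group comes next: the charge on C9 at the transition state of the methoxy member, 0.04 e, is more positive than that at the transition state of the methylseleno member, -0.30 e. C1, the dipole end bonding to C9, shows a charge of -0.26 e on C1 at the transition state of the methylseleno member, beside a charge of -0.28 e on C1 at the transition state of the methoxy member. At C7, the bare end of the alkene, the charge on C7 at the transition state of the methylseleno member, -0.31 e, is more positive than that at the transition state of the methoxy member, -0.36 e.

Does the charge on C7 go along with the barrier in this pair?

In this pair the lower barrier in electronic energy above the separated molecules at ωB97M-V/def2-TZVP//B3LYP-D3(BJ)/def2-SVP in the gas phase goes with the less negative charge on C7 at the transition state.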